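Student: If I hang an amino group on one alkene carbon, what does that do to the barrier and to the transition state of this addition?

Let us read the drawings. In the amino member the reaction is `C[C:2](C)=[CH:3]N.C=[CH:7][NH2:1]>>C=[CH:7][C@H:3](N)[C:2](C)(C)[NH2:1]`; in the hydrogen member it is `C[C:2](C)=[CH2:3].C=[CH:7][NH2:1]>>C=[CH:7][CH2:3][C:2](C)(C)[NH2:1]`. One reactant is common to the two, `C=[CH:7][NH2:1]`, with N1 bonded to C7. The other reactant has a double bond C2-C3, and C2 bears two methyl groups in each case. The single change sits directly on C3, an atom that gains a bond: C3 bears an amino group in `C[C:2](C)=[CH:3]N` and a hydrogen in its place in `C[C:2](C)=[CH2:3]`. Between reactants and product, C3-C7 forms, C2-N1 forms, N1-C7 breaks, and C2-C3 drops to a single bond. At the saddle point the reacting atoms C2, C3, C7 and N1 form a ring of four atoms.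

From the structures alone, the forecaster reasoned, mistakenly, that the lone pair of the added amino group would push electron density onto C3; in an enamine that density goes to the far carbon, here C2. On that mistaken premise, the forecaster thought that C3 should attack C7 more readily. The forecaster also argued, again mistakenly, that the same donation would let C2 carry developing positive charge while N1 bonds to it; such donation stabilises positive charge at C3, not at C2. The forecaster judged that the added group's demand for space at C3 should not cancel this supposed gain. It therefore expected the amino member to have the lower barrier, by a clear margin.

For the energies a convention is needed: energies are given in electronic energy at B3LYP-D3/TZVP in the gas phase, unless something else is named, and a barrier is counted from the separate reactants, each as the data set optimised it on its own. The energies are the RGD1 data set's own, at B3LYP-D3/TZVP; the set assigned each saddle point to its reaction with a trained classifier and reports no path followed from any of them at a DFT level; bond orders and charges are ours, at B3LYP-D3(BJ)/def2-SVP on the data set's geometries. On which member lies below the other: the blind forecast that the amino member would have the lower barrier holds: the barrier in electronic energy at B3LYP-D3/TZVP in the gas phase (above the separate reactants, each as the data set optimised it on its own) for the amino member, 60.0 kcal/mol, is lower than that for the hydrogen member, 62.0 kcal/mol. As for the size of the gap, the blind forecast of 6.0 kcal/mol for the gap by which the amino member would lie below the other, both barriers taken in electronic energy at B3LYP-D3/TZVP in the gas phase (above the separate reactants, each as the data set optimised it on its own), came out 4.0 kcal/mol too large. Set side by side, the barrier in electronic energy at B3LYP-D3/TZVP in the gas phase (above the separate reactants, each as the data set optimised it on its own) of the amino member lies 2.0 kcal/mol below that of the hydrogen member.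

Now the two transition states, bond by bond. A word on terms: by bond order is meant the Wiberg bond order in the IAO basis, at B3LYP-D3(BJ)/def2-SVP on the data set's geometries. The changed group stands on C3. The bond to ask about next is C3-C7. In the optimised structures, C3-C7 at the transition state of the hydrogen member, 1.69 Å, is shorter than that bond at the transition state of the amino member, 1.76 Å. In bond order, the share of its change in bond order that C3-C7 has made at the transition state of the amino member, 67%, is smaller than that at the transition state of the hydrogen member, 74%.

Next come the two bonds to N1. Within the amino member, C3-C7 is further along than C2-N1 at the transition state of the amino member, and at the transition state of the amino member, C2-N1 is further along than N1-C7. Within the hydrogen member, at the transition state of the hydrogen member, C2-N1 is less advanced than C3-C7, and at the transition state of the hydrogen member, C2-N1 is further along than N1-C7. Between the members, the two members are about the same in the C2-N1 distance, the N1-C7 distance, the share of its change in bond order that C2-N1 has made and the share of its change in bond order that N1-C7 has made, all at the transition state. On position, the transition state is central in both members.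

The product side differs as well: the reaction energy in electronic energy at B3LYP-D3/TZVP in the gas phase (between the molecules of the two sides, each as the data set optimised it on its own) for the hydrogen member, -15.9 kcal/mol, is lower than that for the amino member, -12.7 kcal/mol.

Which C3-C7 distance at the transition state goes with the lower barrier?

In this pair the lower barrier in electronic energy at B3LYP-D3/TZVP in the gas phase goes with the longer C3-C7 distance at the transition state.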